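`C[S@@+:6]([CH2-:8])[CH2:4][CH2:9]CC#N`

Five atoms make up the ring in which the bonds change: C8, S6, C4, C9 and H9. The step: `C[S@@+:6]([CH2-:8])[CH2:4][CH2:9]CC#N>>C[S:6][CH3:8].N#CC[CH:9]=[CH2:4]`. As drawn, from left to right, this step is an alpha',beta elimination of a free sulfonium ylide over five centres, the ylide carbon taking the beta hydrogen, giving an alkene and a sulfide. The reactant, `[CH2-:8][S@+:6](C)[CH2:4][CH2:9]CC#N`, has a formal plus charge on the sulfur S6 and a formal minus charge on the methylene carbon C8. A methyl group is the third group on S6, and S6 is a stereocentre as drawn. C4 is the sulfur end of a chain of three methylene groups that ends in the cyano group; C9 is the second carbon of that chain and carries H9. The product side has two neutral molecules: the sulfide `C[S:6][CH3:8]`, which is dimethyl sulfide, and the alkene `[CH2:4]=[CH:9]CC#N`, with the cyano group on the methylene carbon attached to C9. H9-C8 forms, which makes C8 a methyl carbon of the sulfide. H9-C9 breaks, and C4-S6 breaks. C9-C4 rises to a double bond, with C4 as the terminal methylene carbon of the alkene. The class is one in which one molecule becomes two; the geometries, the harmonic frequencies and the energies all come from one level, B3LYP-D3(BJ)/def2-SVP in the gas phase; for both reaction energies the reactant side's energy is taken off the product side's: a difference between the separate, relaxed molecules of the two sides. For this step the calculation gives a reaction energy of -28.6 kcal/mol in electronic energy and of -30.1 kcal/mol with zero-point energy: its correction is -1.5 kcal/mol. Every vibration keeps some energy even at absolute zero, its zero-point energy; one molecule ends as two, so some vibrations have turned into free motion, and the product side holds less zero-point energy. Whatever the class, over 8,144 computed steps in which one molecule becomes two, the largest with 24 non-hydrogen atoms, the corrections centre on a median of -3.8 kcal/mol, with four in five between -5.0 kcal/mol and -2.4 kcal/mol; for a step whose class is not counted, that gives: electronic reaction energy less 3.8 kcal/mol, margin 1.4 kcal/mol. In this class by itself 50 steps are counted: a median correction of -1.2 kcal/mol, with four in five from -1.7 kcal/mol to -1.0 kcal/mol; the step told here stands inside that range. The finer rule puts the reaction energy with zero-point energy of a further step of the class at its electronic reaction energy less 1.2 kcal/mol, margin 0.5 kcal/mol, as far as that range reaches from the median; neither margin says how accurate a reaction energy is at this level: each measures the spread of the correction. This step by the coarser rule: -32.4 kcal/mol, against -30.1 kcal/mol from the calculation, a gap of 2.3 kcal/mol, outside that rule's margin of 1.4 kcal/mol. With the class's median instead, -28.6 kcal/mol less 1.2 kcal/mol makes -29.8 kcal/mol, 0.3 kcal/mol away from the computed -30.1 kcal/mol, inside the class's margin of 0.5 kcal/mol; of the two the class's rule lands nearer.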